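`C/[N:5]=[CH:4]/[CH:6]=[C:2](/C=O)[CH3:1]>>C[NH:5]/[CH:4]=[CH:6]\[C:2](C=O)=[CH2:1]`

`C/[N:5]=[CH:4]/[CH:6]=[C:2](/c1cccc([N+](=O)[O-])c1)[CH3:1]>>C[NH:5]/[CH:4]=[CH:6]\[C:2](c1cccc([N+](=O)[O-])c1)=[CH2:1]`

The pair shown is made of two reactions of a single class: each time, from left to right as drawn, a [1,5] sigmatropic shift of hydrogen from a methyl group, cis to the imine carbon and facing the lone pair of nitrogen, to the nitrogen of a 1-azadiene, giving a dienamine.

Same in both: the chain of atoms C1, C2, C6, C4 and N5, with a methyl group on N5. On the left-hand side, the formyl member and the 3-nitrophenyl member each have N5 double-bonded to C4, C4 single-bonded to C6, and C6 double-bonded to C2. C1 is a methyl carbon on C2, and H1 is one of its hydrogens. On the right-hand side stands a dienamine. The H1-N5 bond forms, giving N5 a hydrogen that it lacks on the left, and the H1-C1 bond is lost. C1-C2 rises to a double bond, leaving C1 as a methylene end. C6-C4 also rises to a double bond. C2-C6 drops to a single bond, and C4-N5 drops to a single bond.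

One group differs: on C2, the formyl member carries a formyl group and the 3-nitrophenyl member a 3-nitrophenyl group. On both sides of each reaction the group sits directly on C2, an atom of C1-C2 and C2-C6. C2 is bonded to C1, the carbon of the H1-C1 bond, and stands three bonds from N5. In the formyl group, the carbonyl carbon is bonded to C2 and the oxygen stands two bonds from it. In the 3-nitrophenyl group, a ring carbon is bonded to C2, and the nitro nitrogen stands four bonds from it, meta on the ring.

At neither level is a structure relaxed again: reactants and products stand as optimised at B3LYP-D3(BJ)/def2-SVP; the reaction energies compared are electronic ones, for the gas phase; lower means further towards the negative; at 1.0 kcal/mol or less apart, two reaction energies are too close to call; a reaction energy is, for both members, the difference between the reactant and the product, each at its lowest located minimum, left-hand side subtracted from right-hand side.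

At B3LYP-D3(BJ)/def2-SVP the reaction energy of the formyl member is -0.6 kcal/mol and that of the 3-nitrophenyl member 2.0 kcal/mol; the difference comes to 2.6 kcal/mol, and the lower value belongs to the formyl member.

The formyl member's reaction energy at B3LYP-D3(BJ)/def2-TZVP amounts to 0.6 kcal/mol, the 3-nitrophenyl member's to 1.7 kcal/mol; the two differ by 1.1 kcal/mol, with the formyl member the lower.

The difference, the 3-nitrophenyl member's reaction energy less the formyl member's, is what a formal exchange would cost or give: the 3-nitrophenyl member's reaction forwards together with the formyl member's backwards.

The formyl member's reaction energy shifts by +1.2 kcal/mol between B3LYP-D3(BJ)/def2-SVP and B3LYP-D3(BJ)/def2-TZVP; the 3-nitrophenyl member's shifts by -0.3 kcal/mol: the difference goes from +2.6 kcal/mol to +1.1 kcal/mol, a change of 1.5 kcal/mol.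

From 134 reactions of this class 161 pairs were formed and counted: this change of level shifts a reaction energy by 0.4 kcal/mol and the difference within a pair by 0.4 kcal/mol, median sizes; in eight pairs out of ten the difference changes by at most 1.1 kcal/mol; a lower member can be named at B3LYP-D3(BJ)/def2-SVP in 106 pairs: at B3LYP-D3(BJ)/def2-TZVP the same member is lower in 95, the other in none, and the call is too close in 11; this pair was itself counted for the class.

If a further pair from the class is to be judged, take the difference at B3LYP-D3(BJ)/def2-TZVP to be its value at B3LYP-D3(BJ)/def2-SVP: within 1.1 kcal/mol of that value eight times out of ten; of the 106 ranked pairs the ranking survives in 95; single reaction energies are shifted no more than differences in this class: 0.4 kcal/mol against 0.4 kcal/mol in the median; the accuracy of either level is not what these counts test.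

Held against that rule, this pair's difference changes by 1.5 kcal/mol, outside the rule's 1.1 kcal/mol; at B3LYP-D3(BJ)/def2-SVP as at B3LYP-D3(BJ)/def2-TZVP, the lower reaction energy belongs to the formyl member.

How often such an estimate holds was counted on some computed cases of the class; for further cases it may hold less often.

With the geometries unchanged, a better level, ωB97M-V/def2-TZVP, gives reaction energies of +2.8 kcal/mol for the formyl member and +1.7 kcal/mol for the 3-nitrophenyl member. By those values the 3-nitrophenyl member has the lower reaction energy, the reverse of the order found above.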